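The forecaster saw the two structures, the bonds that change, the level and the medium, and it saw no number of the calculation. The reaction it was shown is this: `C/[CH:1]=[CH:3]\N.C[NH:9][CH2:4]O>>C[CH:1]([CH:3](N)[NH:9]C)[CH2:4]O`. Partner A is `C[NH:9][CH2:4]O`, which bears C4 and N9, and partner B is `C/[CH:1]=[CH:3]\N`, which bears C1 and C3.

Which atoms take part? In partner A, C4 bears the hydroxyl group and is joined to N9, which bears a methyl group. In partner B, C1 bears a methyl group and is double-bonded to C3, which bears the amino group. The bond C4-C1 forms, the bond N9-C3 forms, C4-N9 breaks, and C3-C1 drops to a single bond. Both new bonds join an atom of partner A to an atom of partner B. The reacting atoms C1, C3, N9 and C4 form a ring of four atoms at the transition state. The hydroxyl group and both methyl groups stay where they are, and in the product C3 bears two nitrogens.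

What did the forecaster make of this arrangement? The forecaster judged a four-centre exchange awkward in geometry and unfavourable in its orbitals. It reasoned that the amino group on C3 should push electron density onto C1. The forecaster pictured C4 as a masked iminium carbon, and it pictured C1 attacking there. It thought that N9 would then close onto C3. The forecaster concluded that this polar matching would soften the exchange, and it guessed a figure for the barrier.

What should the saddle point look like? The forecaster expected C4-C1 to be the shorter of the two forming contacts. It expected the breaking bond to be only partly stretched and the new bonds partly formed, and it concluded that the transition state would be central.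

How high is the climb? What follows is electronic energy at ωB97M-V/def2-TZVP on geometries from B3LYP-D3(BJ)/def2-SVP in the gas phase wherever nothing else is named, with each barrier counted from the separated molecules. In the calculation, with the saddle point and the minima on both sides kept as optimised at B3LYP-D3(BJ)/def2-SVP, the barrier in electronic energy above the separated molecules in the gas phase comes to 81.0 kcal/mol at B3LYP-D3(BJ)/def2-SVP, 88.6 kcal/mol at M06-2X/def2-TZVP and 87.7 kcal/mol at ωB97M-V/def2-TZVP. The blind forecast of 38.0 kcal/mol for the barrier in electronic energy above the separated molecules at ωB97M-V/def2-TZVP//B3LYP-D3(BJ)/def2-SVP in the gas phase lies 49.7 kcal/mol under the calculated value.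

What does it cost to bring the two partners into shape? The electronic distortion energy of partner A at B3LYP-D3(BJ)/def2-SVP in the gas phase, 55.3 kcal/mol, and that of partner B, 55.4 kcal/mol, are about the same. Beside these two costs comes an electronic interaction energy of -29.7 kcal/mol between the two distorted partners at the transition state at B3LYP-D3(BJ)/def2-SVP in the gas phase.

Which pairing of frontier orbitals lies closer? The occupied levels are the HOMO of partner A at -6.3 eV at B3LYP-D3(BJ)/def2-SVP and the HOMO of partner B at -5.3 eV at B3LYP-D3(BJ)/def2-SVP. The empty levels are the LUMO of partner A at 1.2 eV at B3LYP-D3(BJ)/def2-SVP and the LUMO of partner B at 1.3 eV at B3LYP-D3(BJ)/def2-SVP. The gap from the HOMO of partner B to the LUMO of partner A at B3LYP-D3(BJ)/def2-SVP, 6.5 eV, is smaller than the gap from the HOMO of partner A to the LUMO of partner B at B3LYP-D3(BJ)/def2-SVP, 7.6 eV.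

Which way has charge moved by the saddle point? The bond orders are of Wiberg's kind, in the IAO basis and the charges are IAO charges, at B3LYP-D3(BJ)/def2-SVP. Partner A has given up 0.30 e of charge at the transition state, and partner B has taken up 0.30 e of charge at the transition state. On partner B, the calculation sets a charge of -0.24 e on C1 at the reactant end of the path beside a charge of -0.43 e on C1 at the transition state. Partner A has a charge of -0.39 e on N9 at the reactant end of the path and a charge of -0.23 e on N9 at the transition state.

How far apart are the reacting atoms at the saddle point? The new carbon-carbon bond comes to a C4-C1 distance of 1.54 Å at the product end of the path, and the saddle point has a C4-C1 distance of 2.50 Å at the transition state. The forecast of 2.15 Å for C4-C1 is 0.35 Å shorter than the calculated value.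

The new nitrogen-carbon bond comes to an N9-C3 distance of 1.48 Å at the product end of the path, and the saddle point has an N9-C3 distance of 1.51 Å at the transition state. The forecast of 2.25 Å for N9-C3 is 0.74 Å longer than the calculated value. The forecast that C4-C1 would be the shorter of the two forming contacts does not hold.

The bond that breaks starts from a C4-N9 distance of 1.45 Å at the reactant end of the path and stands at a C4-N9 distance of 2.00 Å at the transition state. C4-N9 at the transition state, 2.00 Å, is longer than N9-C3, 1.51 Å.

How far has each bond come? The optimised structure has a C4-C1 bond order of 0.39 at the transition state, an N9-C3 bond order of 0.88 and a C4-N9 bond order of 0.44. Partner B keeps a C3-C1 bond order of 1.04. Bond by bond, C4-C1 has covered 39% of the way to its product bond order, and N9-C3 has covered 91% of the way to its product bond order. C4-N9 has covered 57% of the way to its product bond order. N9-C3 is further along than C4-C1 at the transition state, and at the transition state, C4-N9 is less advanced than N9-C3. The three forming and breaking bonds have made 63% of their change in bond order on average at the transition state. The blind forecast that the transition state would be central does not hold: the saddle point is late.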